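Which bonds have to be made and broken, and between which labelled atoms, in `COC(=O)[C:6]1=[C:8](c2c(F)c(F)c(F)c(F)c2F)[N:10](C)[C:4](=[O:2])[C:1]1=[O:3]>>COC(=O)[C:6](/[C:8](c1c(F)c(F)c(F)c(F)c1F)=[N:10]/C)=[C:1]=[O:3].[C-:4]#[O+:2]`?

The step drawn here, read from left to right, is a loss of carbon monoxide from a pyrrole-2,3-dione to an imidoylketene.

Two bonds break, N10-C4 and C4-C1, and both end at C4. No new connection appears between atoms that were apart on the left: every bond on the product side joins atoms already joined in the reactant.

What is the molecule on the left? `COC(=O)[C:6]1=[C:8](c2c(F)c(F)c(F)c(F)c2F)[N:10](C)[C:4](=[O:2])[C:1]1=[O:3]` is a five-membered ring of one nitrogen and four carbons: C1, C4, N10, C8 and C6. C1 and C4 are neighbouring ring carbonyl carbons, C1 double-bonded to O3 and C4 double-bonded to O2. N10 carries a methyl group, C8 a pentafluorophenyl ring and C6 a methyl ester group. C6 and C8 share the one carbon-carbon double bond of the ring.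

What stands on the right? There are two separate molecules. One is carbon monoxide, `[C-:4]#[O+:2]`, made of C4 and O2 alone, with C4-O2 drawn as a triple bond. The other is `C/[N:10]=[C:8](/[C:6](=[C:1]=[O:3])C(=O)OC)c1c(F)c(F)c(F)c(F)c1F`, an open chain in which the ring is gone and C1 stands at the end of the chain, bonded to O3 and C6.

Which drawn bonds of the chain differ from the ring? N10-C8 rises to a double bond. C1-C6 rises to a double bond. C6-C8 drops to a single bond.

How many neighbours does each end of the broken bonds keep? C4 has three on the left and one on the right, O2. N10 has three on the left and two on the right, C8 and its methyl carbon. C1 has three on the left and two on the right.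

Electronic energies in the gas phase are used throughout; both levels are run on one set of geometries, from B3LYP-D3(BJ)/def2-SVP; a reaction energy is the difference between the separate, relaxed molecules of the two sides.

The reaction energy of this step is 37.2 kcal/mol at B3LYP-D3(BJ)/def2-SVP, 28.0 kcal/mol at B3LYP-D3(BJ)/def2-TZVP, a shift of -9.2 kcal/mol.

Among the 226 steps counted for this class, the median shift is -9.1 kcal/mol and eight of ten fall between -9.6 kcal/mol and -8.5 kcal/mol; this step, one of those counted, lies inside that span.

Given a further step of the class, the estimate of the reaction energy at B3LYP-D3(BJ)/def2-TZVP is the value at B3LYP-D3(BJ)/def2-SVP less 9.1 kcal/mol, usually to within 0.6 kcal/mol (how far that span reaches from its median); the margin is on the shift between the two levels alone, not on how accurate either level is.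

Applied to this step, the rule turns 37.2 kcal/mol into 28.1 kcal/mol (less 9.1 kcal/mol); the calculation at B3LYP-D3(BJ)/def2-TZVP has 28.0 kcal/mol, a gap of 0.1 kcal/mol, inside the margin.

How often such an estimate holds was counted on some computed cases of the class; for further cases it may hold less often.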